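`O=[C:2]=[CH:9]/[CH:6]=[CH:3]\[CH:7]=[CH2:5]`

The bond to be made is C2-C5, and the bonds to be rearranged around it are C2-C9, C9-C6, C6-C3, C3-C7 and C7-C5, all in this reaction: `O=[C:2]=[CH:9]/[CH:6]=[CH:3]\[CH:7]=[CH2:5]>>O=[C:2]1[CH2:5][CH:7]=[CH:3][CH:6]=[CH:9]1`. As drawn, from left to right, this step is a six-electron ring closure of a dienylketene to a cyclohexa-2,4-dienone.

What do you have on the left? An open chain of six carbons, C2, C9, C6, C3, C7 and C5 in that sequence, with an oxygen on its C2 end. C2 carries that oxygen by a double bond and is doubly bonded to C9 as well: this is the ketene unit. C6-C3 is a double bond, and the drawing places C9 and C7 on the same side of it, cis. C7-C5 is a further carbon-carbon double bond, and C5 is a methylene end with two hydrogens. C9, C6, C3 and C7 each carry one hydrogen. Are there any substituents at the reacting atoms? None: apart from the oxygen on C2, every position beyond the chain is hydrogen.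

Which bonds change, then? C2-C5 forms, joining the two ends of the chain. C2-C9 drops to a single bond, C6-C3 drops to a single bond and C7-C5 drops to a single bond. C9-C6 rises to a double bond and C3-C7 rises to a double bond. No bond breaks outright, no hydrogen moves, and the carbon-oxygen double bond stands on both sides.

What do you get on the right? A six-membered carbon ring, closed by the new C2-C5 bond. C2 is now a ring carbonyl carbon, and C5 is a ring methylene with its two hydrogens, bonded to C2 and C7.

Geometries from B3LYP-D3(BJ)/def2-SVP; on them electronic energies in the gas phase, barriers from the reactant at its lowest located minimum. Between B3LYP-D3(BJ)/def2-SVP and ωB97M-V/def2-TZVP this step's barrier moves by +2.5 kcal/mol: from 11.3 kcal/mol to 13.8 kcal/mol. Over 66 steps of the class, computed alike, that change has a median of +2.7 kcal/mol; its middle eight tenths run from +2.2 kcal/mol to +3.2 kcal/mol: this step lies inside that span. The barrier at B3LYP-D3(BJ)/def2-SVP with the class's median added came within 0.5 kcal/mol of the barrier at ωB97M-V/def2-TZVP in eight of ten or more of these steps: allow for as much on a next step of the class. For this step too the sum came within the allowance: 14.0 kcal/mol, 0.2 kcal/mol from its barrier at ωB97M-V/def2-TZVP; without the median added the miss is 2.5 kcal/mol; this step is one of the 66 steps counted.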